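Take the two ketenes in `C[C:4](Cl)=[C:8]=O.BrC=[C:7]=[O:2]>>C[C@:4]1(Cl)[C:8](=O)[O:2]/[C:7]1=C\Br` and look at what sits on the reacting atoms. C4 carries a methyl group and a chlorine, and it is double-bonded to C8, which holds its own oxygen. In the partner, C7 is double-bonded to O2, and the carbon next to C7 carries a bromine. What must change? C4-C7 forms, C8-O2 forms, and C4-C8 and C7-O2 each drop to a single bond. You can see that the product holds a four-membered ring.

The step drawn here, read from left to right, is a [2+2] cycloaddition of two ketenes to a 4-alkylidene beta-lactone (the diketene type).

What would you guess from the structures alone? The forecaster reasoned that the methyl and the chlorine would leave C4 a reasonable nucleophile. It argued that the bromine would make C7 a better acceptor. The forecaster expected an electronic cost too, from the quaternary C4 and the twisted approach of the two cumulenes. The forecaster concluded that halogen activation would put the barrier below an unsubstituted pair's though not dramatically. For the whole step the forecaster reasoned that weak cumulene bonds would be traded for two single bonds and an ester-like carbonyl. It expected the four-membered ring to eat into that gain, and the reaction energy should still be negative.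

Now fix the terms: the level is ωB97M-V/def2-TZVP//B3LYP-D3(BJ)/def2-SVP in the gas phase and the energies are given in electronic energy, unless something else is named; a barrier is counted from the separated molecules. For this step the calculation gives a barrier in electronic energy above the separated molecules at ωB97M-V/def2-TZVP//B3LYP-D3(BJ)/def2-SVP in the gas phase that comes to 13.0 kcal/mol. On the height of the step, the blind forecast of 27.0 kcal/mol for the barrier in electronic energy above the separated molecules at ωB97M-V/def2-TZVP//B3LYP-D3(BJ)/def2-SVP in the gas phase lies 14.0 kcal/mol over the calculated value.

But which number do you mean by "the barrier"? Zero-point energy is the vibrational energy that a molecule keeps even at absolute zero. With that term included, you have a barrier in electronic energy with zero-point energy above the separated molecules at ωB97M-V/def2-TZVP//B3LYP-D3(BJ)/def2-SVP in the gas phase that comes to 13.9 kcal/mol. One rung on, you meet a barrier in enthalpy above the separated molecules at ωB97M-V/def2-TZVP//B3LYP-D3(BJ)/def2-SVP in the gas phase that comes to 13.3 kcal/mol. The next rung brings a barrier in free energy (harmonic, 1 atm) above the separated molecules at ωB97M-V/def2-TZVP//B3LYP-D3(BJ)/def2-SVP in the gas phase that comes to 26.8 kcal/mol. Change the treatment of the low modes and you get a barrier in free energy (low modes after Grimme, 1 atm) above the separated molecules at ωB97M-V/def2-TZVP//B3LYP-D3(BJ)/def2-SVP in the gas phase that comes to 27.3 kcal/mol. Now switch the standard state, and you have a barrier in free energy (harmonic, 1 M) above the separated molecules at ωB97M-V/def2-TZVP//B3LYP-D3(BJ)/def2-SVP in the gas phase that comes to 24.9 kcal/mol. Switch the low modes once more and you reach a barrier in free energy (low modes after Grimme, 1 M) above the separated molecules at ωB97M-V/def2-TZVP//B3LYP-D3(BJ)/def2-SVP in the gas phase that comes to 25.4 kcal/mol.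

And the method? Keeping the structures of the saddle point and of the minima on both sides as B3LYP-D3(BJ)/def2-SVP gave them, the barrier in electronic energy above the separated molecules in the gas phase is 9.8 kcal/mol at B3LYP-D3(BJ)/def2-SVP, 13.3 kcal/mol at M06-2X/def2-TZVP, 7.3 kcal/mol at PBE0-D3(BJ)/def2-SVP, 15.0 kcal/mol at ωB97X-D/def2-TZVP and 13.0 kcal/mol at ωB97M-V/def2-TZVP.

What does each change of method do? Going from B3LYP-D3(BJ)/def2-SVP to M06-2X/def2-TZVP//B3LYP-D3(BJ)/def2-SVP, in electronic energy in the gas phase, raises the barrier, counted from the separated molecules, by 3.4 kcal/mol. In the same way, going from B3LYP-D3(BJ)/def2-SVP to ωB97X-D/def2-TZVP//B3LYP-D3(BJ)/def2-SVP, in electronic energy in the gas phase, raises the barrier, counted from the separated molecules, by 5.2 kcal/mol. One case remains: going from B3LYP-D3(BJ)/def2-SVP to PBE0-D3(BJ)/def2-SVP//B3LYP-D3(BJ)/def2-SVP, in electronic energy in the gas phase, lowers the barrier, counted from the separated molecules, by 2.6 kcal/mol.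

Where does the step lead? The calculation finds a -34.0 kcal/mol reaction energy in electronic energy between the minima at the two ends of the path at ωB97M-V/def2-TZVP//B3LYP-D3(BJ)/def2-SVP in the gas phase. Beside it stands a -31.2 kcal/mol reaction energy in electronic energy between the minima at the two ends of the path at B3LYP-D3(BJ)/def2-SVP in the gas phase. The other way of counting gives a -37.8 kcal/mol reaction energy in electronic energy between the separate, relaxed molecules of the two sides at ωB97M-V/def2-TZVP//B3LYP-D3(BJ)/def2-SVP in the gas phase. The blind forecast of -23.0 kcal/mol for the reaction energy in electronic energy between the separate, relaxed molecules of the two sides at ωB97M-V/def2-TZVP//B3LYP-D3(BJ)/def2-SVP in the gas phase lies 14.8 kcal/mol over the calculated value.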